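`[Cl:1][C:3][Cl:5].C[C:6]#[C:2]C=O`

We begin with the forecaster's first thought, that the carbene carbon C3 would reach across the triple bond between C2 and C6 and close a three-membered ring. As drawn, from left to right, this step is an addition of a singlet carbene to an alkyne (a cyclopropene forms). Partner A is `[Cl:1][C:3][Cl:5]`, which bears Cl1, C3 and Cl5, and partner B is `C[C:6]#[C:2]C=O`, which bears C2 and C6.

Let us put on the board what we can read straight off the structures. C3 is bonded to two chlorine atoms and to nothing else. In partner B the triple bond joins C6 and C2. C6 carries a methyl group and C2 carries an aldehyde group, so the two ends of the triple bond are different. In the product C3 is bonded to both C2 and C6, and the drawing has a double bond between those two carbons.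

Now we follow the forecast. The forecaster pictured C3 as an electrophilic centre reaching for the triple bond. It reasoned that the aldehyde would pull density out of the triple bond and that the methyl group would return too little of it. That should make partner B a poor match for partner A. A reactive carbene and a strongly downhill step should still keep the climb in check, and the forecaster guessed a figure for it. The forecaster argued that a strongly downhill step from a high-energy reactant should reach its saddle point early and that both forming bonds would still be long there.

The two ends of the triple bond called for a further thought. The forecaster reasoned that leaning onto C2 would leave positive character on C6, where the methyl group could stabilise it. Leaning onto C6 would put that character on C2 beside the carbonyl, which should be unfavourable. The forecaster concluded that C3-C2 would be the more advanced bond and that C3-C6 would trail it, and it guessed a length for each.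

Now we turn to the calculation. How high is the climb? Before we write any energy, we agree that unless something else is named, an energy here is an electronic energy with zero-point energy at ωB97M-V/def2-TZVP on geometries from B3LYP-D3(BJ)/def2-SVP in the gas phase, and a barrier is counted from the complex of the two partners. For the step itself the calculation gives a barrier in electronic energy with zero-point energy above the complex of the two partners at ωB97M-V/def2-TZVP//B3LYP-D3(BJ)/def2-SVP in the gas phase that comes to 5.9 kcal/mol. The blind forecast of 10.0 kcal/mol for the barrier in electronic energy with zero-point energy above the complex of the two partners at ωB97M-V/def2-TZVP//B3LYP-D3(BJ)/def2-SVP in the gas phase lies 4.1 kcal/mol over the calculated value. The saddle point has a single imaginary frequency of 263i cm-1. What lies beyond it? Next comes a reaction energy of -58.3 kcal/mol in electronic energy with zero-point energy between the minima at the two ends of the path at ωB97M-V/def2-TZVP//B3LYP-D3(BJ)/def2-SVP in the gas phase.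

Let us look at what each partner pays at the saddle point. Here we note 0.1 kcal/mol of electronic energy to distort partner A into its transition-state shape at B3LYP-D3(BJ)/def2-SVP in the gas phase. Beside it we write 2.7 kcal/mol of electronic energy to distort partner B into its transition-state shape at B3LYP-D3(BJ)/def2-SVP in the gas phase. Against those costs stands an electronic interaction energy of -6.2 kcal/mol between the two distorted partners at the transition state at B3LYP-D3(BJ)/def2-SVP in the gas phase.

We turn to the two forming bonds. The optimised structure has a C3-C6 distance of 2.26 Å at the transition state. The forecast of 2.50 Å for C3-C6 is 0.24 Å longer than the calculated value. The same structure has a C3-C2 distance of 2.62 Å. The forecast of 2.12 Å for C3-C2 is 0.50 Å shorter than the calculated value. By these distances C3-C6 leads, so the guess that C3-C2 would be the more advanced bond does not hold. For scale, the closed ring has a C3-C6 distance of 1.47 Å at the product end of the path and a C3-C2 distance of 1.46 Å.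

Our next tools need a footing of their own: the charges are IAO charges and the bond orders are of Wiberg's kind, in the IAO basis, at B3LYP-D3(BJ)/def2-SVP. What about the frontier orbitals of the two partners? Partner A has the HOMO of partner A at -7.1 eV at B3LYP-D3(BJ)/def2-SVP and the LUMO of partner A at -3.4 eV at B3LYP-D3(BJ)/def2-SVP. Partner B has the HOMO of partner B at -7.4 eV at B3LYP-D3(BJ)/def2-SVP and the LUMO of partner B at -1.8 eV at B3LYP-D3(BJ)/def2-SVP. Pairing them across the two partners, the gap from the HOMO of partner B to the LUMO of partner A at B3LYP-D3(BJ)/def2-SVP, 4.0 eV, is smaller than the gap from the HOMO of partner A to the LUMO of partner B at B3LYP-D3(BJ)/def2-SVP, 5.3 eV. Partner B has given up 0.07 e of charge at the transition state, and partner A has taken up 0.07 e of charge at the transition state.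

One question remains on the board: how much of the bonding change has happened when the system crosses the saddle point? On the forming side we find C3-C6 with a bond order of 0.22 at the transition state and C3-C2 with a bond order of 0.17. Among the bonds already present we find C6-C2 with a bond order of 2.49, Cl1-C3 with a bond order of 1.27 and C3-Cl5 with a bond order of 1.22. C3-C6 has made 21% of its change in bond order, and C3-C2 has made 16% of its change in bond order. On average the two forming bonds stand at 18% of their change in bond order, and the step has a synchronicity of 0.85 at the transition state. The blind forecast that the transition state would be early holds: the saddle point is early.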